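Student: If a paper quotes a barrier for this hydrogen shift, how far does the number move when the level of theory is changed?

Tutor: Let us begin with the molecule as it is drawn, `O=Cc1[nH]c[n:3][cH:2]1`. It is a five-membered ring with two nitrogen atoms. One of them carries a hydrogen. The other, N3, carries none and is bonded directly to C2. C2 is a ring carbon that holds H2, and its other ring neighbour is the carbon that bears the aldehyde group. So the hydrogen that moves has only to pass from one ring atom to the atom next to it.

In the product, `O=Cc1[nH][cH+][nH:3][c-:2]1`, the former H2 stands on N3. The bond C2-H2 breaks and the bond N3-H2 forms. C2 is then drawn with a negative formal charge, and the carbon between the two nitrogen atoms with a positive one. At the saddle point the reacting atoms C2, N3 and H2 form a ring of three atoms.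

The saddle point and the minima on both sides of it were optimised at B3LYP-D3(BJ)/def2-SVP, and every other level is a single point on those geometries. Two questions are open. How high is the barrier at each of the other levels? And how far does each of them stand from the value at the geometry's own level?

Before any energy, the convention: what follows is electronic energy at B3LYP-D3(BJ)/def2-SVP in the gas phase wherever nothing else is named, with each barrier counted from the minimum at the reactant end of the path.

For the geometry's own level the calculation gives a barrier of 86.5 kcal/mol in electronic energy above the minimum at the reactant end of the path at B3LYP-D3(BJ)/def2-SVP in the gas phase. With the same functional and basis set, minus the dispersion term, it gives a barrier of 86.5 kcal/mol in electronic energy above the minimum at the reactant end of the path at B3LYP/def2-SVP//B3LYP-D3(BJ)/def2-SVP in the gas phase. The next functional comes with another basis set, and there the calculation gives a barrier of 86.0 kcal/mol in electronic energy above the minimum at the reactant end of the path at M06-2X/def2-TZVP//B3LYP-D3(BJ)/def2-SVP in the gas phase. For the third functional it gives a barrier of 85.5 kcal/mol in electronic energy above the minimum at the reactant end of the path at ωB97M-V/def2-TZVP//B3LYP-D3(BJ)/def2-SVP in the gas phase.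

Now the reaction energies, in the same order of levels. The calculation gives a reaction energy of 41.7 kcal/mol in electronic energy between the minima at the two ends of the path at B3LYP-D3(BJ)/def2-SVP in the gas phase. Next comes a reaction energy of 41.8 kcal/mol in electronic energy between the minima at the two ends of the path at B3LYP/def2-SVP//B3LYP-D3(BJ)/def2-SVP in the gas phase. Then the calculation gives a reaction energy of 41.0 kcal/mol in electronic energy between the minima at the two ends of the path at M06-2X/def2-TZVP//B3LYP-D3(BJ)/def2-SVP in the gas phase, and after that a reaction energy of 40.4 kcal/mol in electronic energy between the minima at the two ends of the path at ωB97M-V/def2-TZVP//B3LYP-D3(BJ)/def2-SVP in the gas phase.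

That leaves your question itself, the shifts of the barrier. According to the calculation, going from B3LYP-D3(BJ)/def2-SVP to B3LYP/def2-SVP//B3LYP-D3(BJ)/def2-SVP, in electronic energy in the gas phase, moves the barrier, counted from the minimum at the reactant end of the path, by 0.0 kcal/mol, which counts as about the same. In the same way, going from B3LYP-D3(BJ)/def2-SVP to M06-2X/def2-TZVP//B3LYP-D3(BJ)/def2-SVP, in electronic energy in the gas phase, moves the barrier, counted from the minimum at the reactant end of the path, by 0.4 kcal/mol, which counts as about the same. And for the third, going from B3LYP-D3(BJ)/def2-SVP to ωB97M-V/def2-TZVP//B3LYP-D3(BJ)/def2-SVP, in electronic energy in the gas phase, moves the barrier, counted from the minimum at the reactant end of the path, by 0.9 kcal/mol, which counts as about the same.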